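`O=[C:8]=[CH:4]Cl.C1COC([CH:7]=[O:9])O1`

Start with what is drawn. C4 carries the chlorine and one hydrogen and is double-bonded to C8. C8 is the central ketene carbon and keeps its own oxygen. C7 is the aldehyde carbon: it holds O9, and right beside it sits the dioxolane ring with its two oxygens. Two bonds form, C4-C7 and C8-O9. C4-C8 drops to a single bond, and so does C7-O9. The product `O=[C:8]1[O:9][C@@H:7](C2OCCO2)[C@H:4]1Cl` has a four-membered ring.

From these structures the forecaster reasoned that O9 would attack C8 and that C4 would then close onto C7. It thought the chlorine should make C8 more electrophilic. It expected the dioxolane group on C7 to reduce the nucleophilicity of O9 and to give the carbon no help. The forecaster reasoned that the gas phase would offer no Lewis acid to activate the carbonyl and no solvent for the separated charge. For the overall energy, it reasoned that two pi bonds would become two sigma bonds. That exchange should release plenty of energy. The forecaster expected the new four-membered ring and the lost cumulene to take a portion back, but it was mistaken about the cumulene, since trading a ketene for an ester group adds to the energy released.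

Now the energies. Energies are given in electronic energy at ωB97M-V/def2-TZVP//B3LYP-D3(BJ)/def2-SVP in the gas phase, unless something else is named, and a barrier is counted from the separated molecules. The saddle point stands at a 14.5 kcal/mol barrier in electronic energy above the separated molecules at ωB97M-V/def2-TZVP//B3LYP-D3(BJ)/def2-SVP in the gas phase. The blind forecast of 27.0 kcal/mol for the barrier in electronic energy above the separated molecules at ωB97M-V/def2-TZVP//B3LYP-D3(BJ)/def2-SVP in the gas phase was 12.5 kcal/mol too high.

Keep the geometries and swap the level: on the geometries optimised at B3LYP-D3(BJ)/def2-SVP, the saddle point's and those of the minima on both sides, the barrier in electronic energy above the separated molecules in the gas phase comes to 10.0 kcal/mol at B3LYP-D3(BJ)/def2-SVP, 12.6 kcal/mol at M06-2X/6-31G(d), 14.6 kcal/mol at ωB97X-D/def2-SVP and 14.5 kcal/mol at ωB97M-V/def2-TZVP. Measured against the geometry's own level, going from B3LYP-D3(BJ)/def2-SVP to M06-2X/6-31G(d)//B3LYP-D3(BJ)/def2-SVP, in electronic energy in the gas phase, raises the barrier, counted from the separated molecules, by 2.6 kcal/mol. Going from B3LYP-D3(BJ)/def2-SVP to ωB97X-D/def2-SVP//B3LYP-D3(BJ)/def2-SVP, in electronic energy in the gas phase, raises the barrier, counted from the separated molecules, by 4.6 kcal/mol.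

Last item, the step as a whole: the calculation has a reaction energy of -41.7 kcal/mol in electronic energy between the separate, relaxed molecules of the two sides at ωB97M-V/def2-TZVP//B3LYP-D3(BJ)/def2-SVP in the gas phase. The blind forecast of -30.0 kcal/mol for the reaction energy in electronic energy between the separate, relaxed molecules of the two sides at ωB97M-V/def2-TZVP//B3LYP-D3(BJ)/def2-SVP in the gas phase was 11.7 kcal/mol too high.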